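`N#CC[CH2:8][CH2:7][O:4][CH:1]=[O:9]>>N#CC[CH:8]=[CH2:7].[O:4]=[CH:1][OH:9]`

`COC(=O)c1ccc([CH2:8][CH2:7][O:4][CH:1]=[O:9])cc1>>COC(=O)c1ccc([CH:8]=[CH2:7])cc1.[O:4]=[CH:1][OH:9]`

Each of the two reactions drawn here, read from left to right, is an ester pyrolysis (syn elimination of an acid from a carboxylic or carbonic ester).

Common to the cyanomethyl member and the 4-(methoxycarbonyl)phenyl member is the reacting unit, a formate ester. Its carbonyl carbon C1 carries a hydrogen, the carbonyl oxygen O9 and the ester oxygen O4, and O4 is joined to the methylene carbon C7. Next to C7 stands C8, which bears the hydrogen H8. In both reactions H8 passes from C8 to the carbonyl oxygen: the H8-C8 bond breaks and the H8-O9 bond forms, and in the same step the C7-O4 bond breaks. C8-C7 rises to a double bond, O4-C1 rises to a double bond, and C1-O9 drops to a single bond. At the transition state the reacting atoms form a ring of six atoms.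

The one group that is changed stands on C8 itself, an atom that gives up its bond to H8. In the cyanomethyl member this group is a methylene carrying a cyano group, and the reactant has a chain of three carbons between the cyano group and O4. In the 4-(methoxycarbonyl)phenyl member it is a benzene ring joined to C8, with a methyl ester para to C8. Both reactions give formic acid, built from C1, O4, O9 and H8. The other product is in each case a terminal alkene, with C7 as its methylene end and the changed group on C8.

A barrier means, for both members, the height above the reactant at its lowest located minimum; no lower barrier is named where the two lie within 1.0 kcal/mol; the energies in both media rest on the geometries optimised in the gas phase; the barriers are given in electronic energy, all of them at B3LYP-D3(BJ)/def2-SVP. In the gas phase, the cyanomethyl member has a barrier of 50.1 kcal/mol and the 4-(methoxycarbonyl)phenyl member one of 45.1 kcal/mol; the gap is 5.0 kcal/mol, and the lower barrier is the 4-(methoxycarbonyl)phenyl member's. The barriers in a conductor-like polarizable continuum model of toluene are 49.9 kcal/mol for the cyanomethyl member and 45.1 kcal/mol for the 4-(methoxycarbonyl)phenyl member; the gap is 4.8 kcal/mol, and the lower barrier is the 4-(methoxycarbonyl)phenyl member's. The barriers move by -0.2 kcal/mol for the cyanomethyl member and by 0.0 kcal/mol for the 4-(methoxycarbonyl)phenyl member between the gas phase and the conductor-like model of toluene; with its sign, as the 4-(methoxycarbonyl)phenyl member's barrier less the cyanomethyl member's, the gap reads -5.0 kcal/mol and then -4.8 kcal/mol: a move of 0.2 kcal/mol. Taking the counted pairs of the class together, 195 pairs of 216 reactions, barriers move by 0.4 kcal/mol in the median, gaps by 0.4 kcal/mol, each taken without its sign; in eight of ten pairs the gap moves by 0.8 kcal/mol at most; among the 136 pairs with a called gap in the gas phase the order is the same in the conductor-like model of toluene for 130, the other way round for none and too close to call for 6; the count takes in this pair too. For a further pair of this class, the gap in the gas phase carries over to the conductor-like model of toluene as it is, within 0.8 kcal/mol in eight cases of ten; a barrier by itself moves by 0.4 kcal/mol in the median, no further than a gap (0.4 kcal/mol); these numbers leave aside how near the continuum model comes to the truth. The gap of this pair moves by 0.2 kcal/mol, which lies within the 0.8 kcal/mol that covers eight cases of ten; the pair's order holds: the 4-(methoxycarbonyl)phenyl member has the lower barrier in the gas phase and in the conductor-like model of toluene.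

How often such an estimate holds was counted on some computed cases of the class; for further cases it may hold less often.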